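I read the groups off the drawing: `Br[C:1]([CH:3]=[CH2:7])=[CH2:9].Fc1ccc([CH:2]=[O:4])cc1>>Fc1ccc([C@@H:2]2[CH2:9][C:1](Br)=[CH:3][CH2:7][O:4]2)cc1`. C1 carries the bromine. C1 is double-bonded to the methylene end C9 and single-bonded to C3. C3 is double-bonded to the methylene end C7. C2 is the aldehyde carbon, double-bonded to O4, and it carries the fluorinated aryl ring.

What has to change? C9-C2 forms. C7-O4 forms. C2-O4 drops to a single bond. C9-C1 and C3-C7 each drop to a single bond. C1-C3 rises to a double bond. The new ring of the product has six members: O4, C2, C9, C1, C3 and C7. The step drawn here, read from left to right, is a hetero-Diels-Alder reaction of a diene with a heterodienophile.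

From these structures the forecaster reasoned that the carbonyl would be a poor partner for the diene. It thought the carbonyl pi bond was strong and polarized, and it judged the orbital match worse than in an all-carbon case. The bromine on C1 should weaken the diene as a donor and add a little to the cost. The forecaster judged the fluorine too remote to matter. The aryl group should help somewhat by stabilizing a polarized transition state. For the whole step, the forecaster reasoned that two sigma bonds would replace two pi bonds. It expected the product to lie below the separated molecules. It also expected that release to be smaller than in an all-carbon case, because the carbonyl pi bond would cost extra and conjugation would be lost.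

Now I need an energy. Energies are given in electronic energy at ωB97M-V/def2-TZVP//B3LYP-D3(BJ)/def2-SVP in the gas phase and a barrier is counted from the separated molecules, unless something else is named. This step's numbers are for its exo transition state. The calculation gives a barrier of 26.8 kcal/mol above the separated molecules, in electronic energy at ωB97M-V/def2-TZVP//B3LYP-D3(BJ)/def2-SVP in the gas phase. The blind forecast of 28.0 kcal/mol for the barrier in electronic energy above the separated molecules at ωB97M-V/def2-TZVP//B3LYP-D3(BJ)/def2-SVP in the gas phase turned out 1.2 kcal/mol too high, which counts as a hit.

I move my zero. That gives a barrier of 30.3 kcal/mol above the complex of the two partners, in electronic energy at ωB97M-V/def2-TZVP//B3LYP-D3(BJ)/def2-SVP in the gas phase. Counted from the complex of the two partners the barrier in electronic energy at B3LYP-D3(BJ)/def2-SVP in the gas phase is 5.1 kcal/mol higher than counted from the separated molecules. One caution: in a basis of this size each partner borrows the other's basis functions once the two are close, which lowers the complex and the transition state by a few kcal/mol against the separated molecules (basis-set superposition).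

Next I keep the structures and change the method. Level after level on the same structures (the saddle point and the minima on both sides, from B3LYP-D3(BJ)/def2-SVP), the barrier in electronic energy above the separated molecules in the gas phase reads 21.5 kcal/mol at B3LYP-D3(BJ)/def2-SVP, 28.6 kcal/mol at B3LYP/6-31G(d), 19.4 kcal/mol at PBE0-D3(BJ)/def2-SVP, 21.6 kcal/mol at PBE0-D3(BJ)/def2-TZVP and 26.8 kcal/mol at ωB97M-V/def2-TZVP. I take the shifts one at a time. To begin, with B3LYP-D3(BJ)/def2-SVP as the reference, B3LYP/6-31G(d)//B3LYP-D3(BJ)/def2-SVP gives a barrier, counted from the separated molecules, that is 7.1 kcal/mol higher, in electronic energy in the gas phase. Next, with B3LYP-D3(BJ)/def2-SVP as the reference, PBE0-D3(BJ)/def2-SVP//B3LYP-D3(BJ)/def2-SVP gives a barrier, counted from the separated molecules, that is 2.1 kcal/mol lower, in electronic energy in the gas phase. Then, with B3LYP-D3(BJ)/def2-SVP as the reference, PBE0-D3(BJ)/def2-TZVP//B3LYP-D3(BJ)/def2-SVP moves the barrier, counted from the separated molecules, by no more than 0.1 kcal/mol, in electronic energy in the gas phase: the two values count as about the same.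

Last I change the surroundings of the molecules. To start, at B3LYP-D3(BJ)/def2-SVP, in electronic energy, a conductor-like polarizable continuum model of acetonitrile in place of the gas phase raises the barrier, counted from the separated molecules, by 1.2 kcal/mol. In the same medium, at B3LYP-D3(BJ)/def2-SVP, in electronic energy, the SMD (solvation model based on density) continuum model of acetonitrile in place of the gas phase moves the barrier, counted from the separated molecules, by 0.3 kcal/mol: the two values count as about the same. Turning to the other medium, at B3LYP-D3(BJ)/def2-SVP, in electronic energy, a conductor-like polarizable continuum model of toluene in place of the gas phase moves the barrier, counted from the separated molecules, by 0.6 kcal/mol: the two values count as about the same. Staying there, at B3LYP-D3(BJ)/def2-SVP, in electronic energy, the SMD (solvation model based on density) continuum model of toluene in place of the gas phase moves the barrier, counted from the separated molecules, by 0.4 kcal/mol: the two values count as about the same.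

Now, where does the step lead? The path ends at a reaction energy that comes to -21.3 kcal/mol between the minima at the two ends of the path, in electronic energy at ωB97M-V/def2-TZVP//B3LYP-D3(BJ)/def2-SVP in the gas phase. I also have a reaction energy that comes to -18.1 kcal/mol between the minima at the two ends of the path, in electronic energy at B3LYP-D3(BJ)/def2-SVP in the gas phase. I count a reaction energy that comes to -24.8 kcal/mol between the separate, relaxed molecules of the two sides, in electronic energy at ωB97M-V/def2-TZVP//B3LYP-D3(BJ)/def2-SVP in the gas phase. The blind forecast of -17.0 kcal/mol for the reaction energy in electronic energy between the separate, relaxed molecules of the two sides at ωB97M-V/def2-TZVP//B3LYP-D3(BJ)/def2-SVP in the gas phase turned out 7.8 kcal/mol too high.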